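What the forecaster had in front of it is what a chemist has on a whiteboard: the drawn reaction, `c12cc(cc(OC)c2[C@H]([C@H](c2cc(cc(OC)c2)OC)[C:5]1=[CH2:4])c1ccc(OC)cc1)OC.[N:9](C)([CH2:1])C>>c1(OC)cc(cc(c1)[C@H]1[C@@H](c2c(OC)cc(cc2[C:5]1[CH2:4][CH2:1][N:9](C)C)OC)c1ccc(OC)cc1)OC`, with the bonds that change marked. It had no number of the calculation.

The change drawn is an attack of a carbon radical at the methylene carbon of a vinyl arene.

Read the drawing plainly. The substrate carries a five-membered ring fused to an aryl ring with two methoxy groups. Its double bond C4-C5 stands outside that ring, with C4 as the methylene carbon and C5 as the ring carbon. The dimethylaminomethyl radical has its unpaired electron on C1, next to N9. C4-C1 forms, and C4-C5 falls to a single bond. In the product as drawn, C5 bears the unpaired electron.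

The forecaster reasoned that the unpaired electron on C5 would be spread into the fused aryl ring. It concluded that the step should release energy and that the transition state should be early. It expected the groups on the ring to lie near C5 and to cost the approach to C4 only a small penalty. The forecaster thought the nitrogen lone pair would make the radical strongly nucleophilic. It judged that the alkene was not electron-poor, and that this mismatch would keep the barrier from vanishing. The forecaster pictured the two partners kept together by contact with the large aromatic surfaces. It expected some of that attraction to be lost when the radical moved over to C4. The forecaster reasoned that the barrier should be the intrinsic one of a radical adding to a styrene-like alkene, plus a small charge for that loss and for the mismatch. It expected the forming bond C4-C1 to stay long at the early transition state.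

Now the calculation. As for the energies, the zero is the partners' complex, in gas-phase electronic energy. Energies and geometries were obtained with a neural network potential named OrbMol v2.

The addition of C1 to C4 faces a barrier of 5.1 kcal/mol. The blind guess of 8.0 kcal/mol for the barrier lies 2.9 kcal/mol over the calculated value. The step as a whole comes with a -22.7 kcal/mol reaction energy, from the first minimum to the last. Just one starting conformer and arrangement of the partners was followed.

Now the geometry, in three pictures: reactant, transition state and product. The alkene bond shows C4-C5 of length 1.33 Å at the path's start, a C4-C5 distance of 1.36 Å at the transition state and a C4-C5 distance of 1.49 Å in the path's last minimum. On the radical side, the calculation yields N9-C1 measuring 1.38 Å at the reactant end, an N9-C1 distance of 1.37 Å at the saddle point and an N9-C1 distance of 1.45 Å at the path's product end. The new bond has C4-C1 of length 1.55 Å at the path's product end and a C4-C1 distance of 2.31 Å at the saddle. The guess of 2.30 Å for C4-C1 is 0.01 Å shorter than the calculated value. The potential aims to copy ωB97M-V with def2-TZVPD.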